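The reactant `[H]/N=[CH:7]\[C:1](=C)[CH:5]=O` is built around one carbon, C1, that carries three groups. One is a terminal methylene group, joined to C1 by a double bond. The second is the imine carbon C7, which bears the hydrogen H7 and is doubly bonded to a nitrogen that has a hydrogen of its own. The third is the formyl carbon C5, with its oxygen and its own hydrogen. The products are the cumulated chain `C=[C:1]=[C:7]=N` and formaldehyde, `[CH2:5]=O`. To get from one side to the other, C7-H7 breaks, C1-C5 breaks and C5-H7 forms. C5 and C7 are both attached to C1, so H7 moves between two neighbours of the same atom. The reacting atoms C1, C5, H7 and C7 form a ring of four atoms at the transition state.

From the structures alone, a forecaster expected a costly step. The forecaster reasoned that a conjugated chain is given up for a cumulated one that nothing stabilises, and it reasoned that a tight small ring adds to the price. The forecaster argued that the products should lie above the reactant, so the transition state should resemble them and come late. The path was expected to run in two stages, with the bond to the formyl carbon lengthening and the freed fragment then accepting the hydrogen. Within the transfer, the forecaster thought that the formyl carbon would have to swing into position, so that C7-H7 would change before C5-H7.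

Two conventions are needed for following the path: what follows is electronic energy at B3LYP-D3(BJ)/def2-SVP in the gas phase wherever nothing else is named, with each barrier counted from the minimum at the reactant end of the path, and bond orders are Wiberg bond orders in the IAO basis. Where does the top of the path lie, and where does H7 stand there between its two carbons? In the calculation, 27% into the stretch of the path in which the bonds change, the electronic energy at B3LYP-D3(BJ)/def2-SVP in the gas phase stands at 81.4 kcal/mol above the minimum at the reactant end of the path; C5-H7 is 1.30 Å long (bond order 0.59), C7-H7 is 1.85 Å long (0.18), C1-C5 is 1.54 Å long (0.89). This point is the saddle point itself: the transition state comes at 27% of the stretch of the path in which the bonds change. The height of the climb comes out as an 81.4 kcal/mol barrier in electronic energy above the minimum at the reactant end of the path at B3LYP-D3(BJ)/def2-SVP in the gas phase. On the same geometries, the second level gives an 87.2 kcal/mol barrier in electronic energy above the minimum at the reactant end of the path at ωB97M-V/def2-TZVP//B3LYP-D3(BJ)/def2-SVP in the gas phase. Set against this height, the blind forecast of 62.0 kcal/mol for the barrier in electronic energy above the minimum at the reactant end of the path at B3LYP-D3(BJ)/def2-SVP in the gas phase came out 19.4 kcal/mol too low. On the location of the saddle point, the blind forecast that the transition state would be late does not hold: judged by how far the bond changes have come, the transition state is central.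

The next thing to ask is how the two bonds to H7 are timed relative to each other. C7-H7 reaches half of its change at 19% of the stretch of the path in which the bonds change, and C5-H7 reaches half of its change at 24% of that stretch. As to the sequence, the blind forecast that C7-H7 would change before C5-H7 along the path does not hold: along the path C7-H7 and C5-H7 change together.

The carbon-carbon bond remains. C1-C5 reaches half of its change at 72% of the stretch of the path in which the bonds change. For its place in the sequence, along the path C7-H7 changes before C1-C5, and along the path C1-C5 lags behind C5-H7. The forecaster's guess that C1-C5 would lengthen before the formyl fragment accepted the hydrogen therefore does not hold. The blind forecast that the path would run in two stages does not hold: the path runs in one stage.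

What is left to look at is the product end, where the separation of C5 from C1 tells how far formaldehyde has come away from the chain. There, 98% into the stretch of the path in which the bonds change, the electronic energy at B3LYP-D3(BJ)/def2-SVP in the gas phase stands at 52.7 kcal/mol above the minimum at the reactant end of the path; C5-H7 is 1.12 Å long (bond order 0.91), C7-H7 is 2.74 Å long (0.00), C1-C5 is 2.21 Å long (0.18).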